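Question: acetic acid and an allylic alcohol can react in two ways; which bonds change in each channel, how far have they come at each saddle point, and how high are the two barriers?

Both channels begin with the same two molecules, `C[C:2](O)=[O:8]` and `C=[CH:11][CH:10](C)[OH:5]`. In the acid, the acyl carbon C2 carries a methyl group, a hydroxyl group and the carbonyl oxygen O8. In the alcohol, the carbinol carbon C10 carries a methyl group, the hydroxyl group O5-H5 and the vinyl carbon C11, which is doubly bonded to a terminal methylene carbon.

Channel 2 reads `C[C:2](O)=[O:8].C=[CH:11][CH:10](C)[OH:5]>>C[CH:10]=[O:5].C=[CH:11][C:2](C)(O)[OH:8]`. Here C11-C2 forms and H5-O8 forms, while C10-C11 breaks and O5-H5 breaks. The products are `CC=O` and `C=CC(C)(O)O`, and the reacting atoms form a ring of six atoms at the transition state.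

Channel 1 reads `CC(O)[CH:11]=[CH2:3].C[C:2](=O)[OH:4]>>CC(O)[CH:11]([OH:4])[CH2:3][C:2](C)=O`. Here C3-C2 forms and C11-O4 forms, while C2-O4 breaks, and C11-C3 drops to a single bond. The single product is `CC(=O)CC(O)C(C)O`, and the reacting atoms form a ring of four atoms at the transition state.

The forecaster reasoned that the four-membered arrangement of channel 1 would be costly, since a strong bond between acyl carbon and hydroxyl oxygen would have to be given up. It thought that the hydroxyl group should be a poor migrating group and that nothing would prepare the pair for this geometry. For channel 2 the forecaster argued that the six-membered ring should ease the angles, and that the developing carbonyl group at C10 should help the cleavage of the carbon-carbon bond. The forecaster expected that channel 2 would have the lower barrier, by a clear gap.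

For what comes next, energies are given in electronic energy at B3LYP-D3/TZVP in the gas phase, unless something else is named, and a barrier is counted from the separate reactants, each as the data set optimised it on its own. The energies are the RGD1 data set's own, at B3LYP-D3/TZVP; the set assigned each saddle point to its reaction with a trained classifier and reports no path followed from any of them at a DFT level; bond orders and charges are ours, at B3LYP-D3(BJ)/def2-SVP on the data set's geometries. On which barrier lies below the other, the blind forecast that channel 2 would have the lower barrier does not hold: the barrier in electronic energy at B3LYP-D3/TZVP in the gas phase (above the separate reactants, each as the data set optimised it on its own) on channel 1, 46.4 kcal/mol, is lower than that on channel 2, 49.4 kcal/mol. As for the size of the gap: the blind forecast of 22.0 kcal/mol for the gap by which channel 2 would lie below the other, both barriers taken in electronic energy at B3LYP-D3/TZVP in the gas phase (above the separate reactants, each as the data set optimised it on its own), came out 25.0 kcal/mol too large.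

Now each saddle point in turn; the bond orders are of Wiberg's kind, in the IAO basis, at B3LYP-D3(BJ)/def2-SVP on the data set's geometries. In channel 2, C11-C2 stands at 69% of its change in bond order at the transition state of channel 2, and H5-O8 stands at 43% of its change in bond order. For the two breaking bonds, C10-C11 stands at 42% of its change in bond order, and O5-H5 stands at 42% of its change in bond order. On average the four forming and breaking bonds stand at 49% of their change in bond order. In channel 1, C3-C2 stands at 59% of its change in bond order at the transition state of channel 1, C11-O4 stands at 30% of its change in bond order, and C2-O4 stands at 43% of its change in bond order. On average the three forming and breaking bonds stand at 44% of their change in bond order.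

What sets the two transition states apart? On position, the transition state is central in both channels. On evenness of the bond changes, the synchronicity at the transition state of channel 1, 0.83, and that at the transition state of channel 2, 0.86, are about the same. Within each one, the new carbon-carbon bond is set beside a partner: C11-C2 is further along than C10-C11 at the transition state of channel 2, and at the transition state of channel 1, C11-O4 is less advanced than C3-C2.

The two product sides differ as well: the reaction energy in electronic energy at B3LYP-D3/TZVP in the gas phase (between the molecules of the two sides, each as the data set optimised it on its own) on channel 2, 8.8 kcal/mol, is higher than that on channel 1, -15.6 kcal/mol.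

For the barriers themselves, the barrier in electronic energy at B3LYP-D3/TZVP in the gas phase (above the separate reactants, each as the data set optimised it on its own) of channel 2 lies 3.0 kcal/mol above that of channel 1. No winner is named among these channels: the data set holds further channels from this reactant that are not told here.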